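In `COC/[CH:4]=[CH:9]/COC/[CH:6]=[CH:7]/[CH:3]=[CH2:8]>>COC[C@H:4]1[CH2:8][CH:3]=[CH:7][C@@H:6]2COC[C@@H:9]21` the bonds to be made are C8-C4 and C6-C9, and the three carbon-carbon double bonds of the open chain give way to one new double bond. As drawn, from left to right, this step is an intramolecular Diels-Alder reaction. The reactant `[CH2:8]=[CH:3]/[CH:7]=[CH:6]/COC/[CH:9]=[CH:4]/COC` is a single open chain with two ether oxygens and no ring. At one end stands a methoxy group on a methylene carbon, and that methylene carbon is bonded to C4. C4 and C9 share a double bond, drawn trans, and each of the two carbons carries one hydrogen. From C9 a tether of three atoms, methylene, oxygen and methylene, runs to C6. C6 opens the conjugated diene: the double bond C7-C6, also drawn trans, is joined through the single bond C3-C7 to the double bond C8-C3, and C8 is a terminal methylene with two hydrogens. The four diene carbons are C6, C7, C3 and C8, and C4 and C9 are the two-carbon partner within the same molecule. C8-C4 joins the methylene end of the diene to the carbon that bears the methoxymethyl group, and C6-C9 joins the two carbons that carry the tether. C8-C3, C7-C6 and C4-C9 each drop to a single bond, and C3-C7 rises to a double bond. The product `COC[C@H:4]1[CH2:8][CH:3]=[CH:7][C@@H:6]2COC[C@H:9]12` is bicyclic: a new six-membered carbocycle holding the double bond C3-C7 is fused along C6-C9 to a new five-membered ring that contains the tether oxygen. C4, C6 and C9 are now stereocentres, each bearing one hydrogen, and C8 is a ring methylene. Counted from the reactant at its lowest located minimum: electronic energies, gas phase, geometries from B3LYP-D3(BJ)/def2-SVP throughout. This step's barrier reads 21.1 kcal/mol at B3LYP-D3(BJ)/def2-SVP and 23.0 kcal/mol at B3LYP-D3(BJ)/def2-TZVP, a move by +1.9 kcal/mol. The class's own record, 329 steps computed alike: a median move of +2.9 kcal/mol, eight of ten from +1.6 kcal/mol to +4.2 kcal/mol: this step lies inside that span. In eight of ten or more of these steps the class's median, added to the barrier at B3LYP-D3(BJ)/def2-SVP, gave the barrier at B3LYP-D3(BJ)/def2-TZVP to within 1.3 kcal/mol: on a next step of the class computed alike allow for that much. For this step the sum is 24.0 kcal/mol and the barrier at B3LYP-D3(BJ)/def2-TZVP 23.0 kcal/mol: 1.0 kcal/mol apart, within the allowance.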